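Start with what sits on the carbons that react. In `CO[C:6]1=[CH:2][CH:1]=[CH:4]CC1`, a six-membered ring with two carbon-carbon double bonds, a methoxy group sits on C6, and C4, at the other end of the diene unit, carries a hydrogen. In `C[C:8]#[C:3]C#N` a methyl group sits on C8 and a cyano group on C3. The product as drawn is `CO[C@@:6]12CC[C@@H:4]([CH:1]=[CH:2]1)[C:3](C#N)=[C:8]2C`. The step drawn here, read from left to right, is a Diels-Alder reaction with an alkyne as the dienophile.

Two bonds form, C6-C8 and C4-C3, and none breaks. That pairs the methoxy carbon C6 with the methyl-bearing carbon C8, and C4 with the cyano-bearing carbon C3. On the diene side, C6-C2 drops to a single bond, C1-C4 drops to a single bond, and C2-C1 rises to a double bond. C8-C3, triple in the alkyne, is a double bond in the product. The atoms C6, C2, C1, C4, C3 and C8 make up the new six-membered ring. The product has three two-carbon bridges between C6 and C4: the two methylene carbons of the old ring, C2 with C1, and C8 with C3.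

Both levels are run on one set of geometries, from B3LYP-D3(BJ)/def2-SVP; each reaction energy is taken between the separate, relaxed molecules of the two sides; the energies are electronic, in the gas phase. This step's reaction energy reads -32.5 kcal/mol at B3LYP/def2-SVP and -43.3 kcal/mol at B3LYP-D3(BJ)/def2-SVP: a shift of -10.8 kcal/mol. In this class, with 121 steps counted, the median shift is -8.6 kcal/mol, with eight of ten between -10.8 kcal/mol and -6.9 kcal/mol; among those counted, this step lies at the lower end of that span. Given a further step of the class, the estimate of the reaction energy at B3LYP-D3(BJ)/def2-SVP is the value at B3LYP/def2-SVP less 8.6 kcal/mol, with a margin of 2.2 kcal/mol, as far as that span reaches from the median; it is the shift's spread that the margin measures: how near either level comes to the true value is another matter. On this step: -32.5 kcal/mol less 8.6 kcal/mol gives -41.1 kcal/mol; at B3LYP-D3(BJ)/def2-SVP the calculation gives -43.3 kcal/mol, a gap of 2.2 kcal/mol, inside the margin.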